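`O=c1o[cH:3][cH:6][cH:8][c:7]1F.FC(F)(F)c1ccc([C:4]#[CH:1])cc1`

Two bonds have to be made in this step, C7-C4 and C3-C1, and the drawn structures show none that is broken outright: `O=c1o[cH:3][cH:6][cH:8][c:7]1F.FC(F)(F)c1ccc([C:4]#[CH:1])cc1>>O=C1O[C@@H:3]2[CH:6]=[CH:8][C@@:7]1(F)[C:4](c1ccc(C(F)(F)F)cc1)=[CH:1]2`. As drawn, from left to right, this step is a Diels-Alder reaction of a 2-pyrone with an alkyne. The pyrone is a six-membered ring of five carbons and one oxygen, and its lactone group joins that ring oxygen to a carbonyl carbon. C3 is bonded to the ring oxygen and C7 to the carbonyl carbon, so the two ring carbons that react flank the lactone group. C3, C6 and C8 each carry a hydrogen, and C7 carries the fluorine. The other partner is a terminal alkyne. C1 carries a hydrogen, and C4 carries a benzene ring with a trifluoromethyl group para to the alkyne. C7-C4 joins the fluorinated ring carbon to the aryl-bearing alkyne carbon, and C3-C1 joins the ring carbon beside the oxygen to the alkyne carbon that bears hydrogen. Three bonds of the pyrone ring change in the same step: C7-C8 drops to a single bond, C6-C3 drops to a single bond, and C8-C6 rises to a double bond. The triple bond C4-C1 drops to a double bond. The product is bicyclic. A new six-membered carbocycle of C3, C6, C8, C7, C4 and C1 holds two double bonds, and the lactone group bridges C3 and C7. C7 now bears the fluorine and no ring double bond, and C3 bears its hydrogen, the oxygen and C1. Both barriers are electronic energies in the gas phase, counted from the separated molecules, on geometries from B3LYP-D3(BJ)/def2-SVP. This step's barrier is 24.1 kcal/mol at B3LYP/def2-SVP and 14.1 kcal/mol at B3LYP-D3(BJ)/def2-SVP: it moves by -10.0 kcal/mol. That move has a median of -10.0 kcal/mol in its class (77 steps computed alike) and runs from -11.0 kcal/mol to -8.9 kcal/mol in eight of ten: this step lies inside that span. Add the class's median to a barrier at B3LYP/def2-SVP: in eight of ten or more of these steps the sum lay within 1.1 kcal/mol of the barrier at B3LYP-D3(BJ)/def2-SVP; on a next step of the class allow for as much. On this step itself 24.1 kcal/mol with the median added gives 14.1 kcal/mol, 0.0 kcal/mol from the 14.1 kcal/mol at B3LYP-D3(BJ)/def2-SVP: within that allowance; with nothing added the two barriers lie 10.0 kcal/mol apart; this step is itself among the 77 steps counted.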